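A: Here is the step. `[Pd+:3]<-1<-2(<-[P:4](CC[P:6]1(C)C)(C)C)(<-[CH:1](=[CH2:2]2)C#N)[c:5]1ccc2c(c1)n(c(n2)O)Cc1c(Cl)cccc1Cl>>[Pd+:3]<-1<-2<-3([C@@H:1](C#N)[CH2:2][c:5]42cc2n(Cc5c(Cl)cccc5Cl)c(nc2c[cH]14)O)<-[P:4](C)(C)CC[P:6]3(C)C`

B: Start at the dichlorobenzyl group, whose methylene carbon is bonded to a nitrogen of a hydroxy-bearing benzimidazole.

A: The benzene ring of that benzimidazole carries C5, and C5 is bonded to Pd3. At the start Pd3 carries bis(dimethylphosphino)ethane. Acrylonitrile sits on Pd3 through C1 and C2, with the nitrile on C1. The complex bears a single positive charge overall, with no counterion.

B: What happens here?

A: What happens here is the shift of an aryl carbon from cationic palladium to a bound alkene. In the drawing C5-C2 forms while Pd3-C2 breaks and Pd3-C5 loosens.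

B: What was the method?

A: The origin of both geometries and energies is a neural network potential named OrbMol v2.

B: How do the ligands sit on Pd3?

A: On Pd3, C5 lies opposite P6 at the start and C1 opposite P4 at the end; forms with the ligands rearranged were left out. The alkene starts near the plane of the other ligands, so no turn from an upright form is in the barrier. At the end the ring that moved is held side-on by Pd3, through C5 and a neighbouring carbon, drawn as two arrows.

B: The forecaster had the drawing, the kind of step, the method and a note on the starting form, and no number. The forecaster reasoned that the compact, tightly chelating, strongly donating diphosphine exerted little steric pressure, while the cationic charge kept the alkene electrophilic and well held. The aryl carbon stood cis to the alkene, the right geometry for migration, and little rotation seemed necessary to reach the cyclic arrangement. It judged that the fused hydroxy-bearing azole made the aryl electron-rich, ready to attack the unsubstituted terminus C2 while the metal stayed on C1, a carbon stabilised by the nitrile. The remote dichlorobenzyl group seemed unimportant. The forecaster judged that together these factors suggested a modest barrier, typical of cationic aryl insertions and slightly lowered by the acceptor alkene. It reasoned that a strong carbon-carbon sigma bond replacing an alkene pi bond, along with side-on contact at the vacant site, promised a clearly exothermic step. The forecaster expected the saddle point to be fairly early to central, with the new bond between C5 and C2 still short of full bonding and Pd3-C5 only modestly stretched.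

A: What did the calculation find for the bonds?

B: C5-C2 comes to 2.08 Å at the saddle point, against 2.67 Å at the start and 1.52 Å at the end. For C5-C2 at the transition state the guess was 2.03 Å, 0.05 Å too short. Pd3-C5 is 2.07 Å at the start and 2.13 Å at the transition state. On Pd3-C5 at the saddle the forecaster named 2.14 Å, which is 0.01 Å too long. Pd3-C2 is 2.30 Å in the transition state, against 2.35 Å at the start and 2.72 Å at the end.

A: And the alkene and the phosphorus atoms?

B: Pd3-C1 is 2.15 Å at the transition state and 2.08 Å at the end. C1-C2 runs from 1.36 Å at the start to 1.42 Å at the saddle point and to 1.54 Å at the end. Pd3-P6 is 2.37 Å at the start, 2.30 Å in the transition state and 2.23 Å at the end. Pd3-P4 is 2.26 Å at the start, 2.29 Å at the saddle point and 2.35 Å at the end.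

A: OrbMol v2 was fitted to ωB97M-V/def2-TZVPD; a small network trained at this level on similar steps corrected its electronic energies.

B: What is the barrier?

A: Energies are gas-phase electronic energy, counted from the first minimum. The calculation places a saddle point 4.7 kcal/mol above the start. The barrier comes from a single starting conformer. The guess for the barrier, 12.0 kcal/mol, came out 7.3 kcal/mol too high.

B: And overall?

A: The second minimum sits 28.2 kcal/mol below the first. On the end minus the start the forecaster offered -18.0 kcal/mol, which is 10.2 kcal/mol too high. The end minimum faces a barrier that comes to 32.9 kcal/mol for the way back. Only this one step of the cycle was calculated.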